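The forecaster's first look fell on one drawn step, `O=[S@:1]1[CH2:7][C:3](Br)=[CH:5][CH2:2][O:9]1>>O=[S:1]=[O:9].Br[C:3](=[CH2:7])[CH:5]=[CH2:2]`. The step drawn here, read from left to right, is a retro-hetero-Diels-Alder loss of sulfur dioxide from a sultine to a diene. The ring on the left has six atoms: S1, C7, C3, C5, C2 and O9. A second oxygen sits on S1 as a sulfinyl group, and a bromine sits on C3. Reading across the arrow, C7-S1 and C2-O9 break, C7-C3 and C5-C2 each rise to a double bond, O9-S1 rises to a double bond, and C3-C5 drops to a single bond. All of that can be read off the drawing. How much each bond has stretched at the saddle point, and how high that saddle point lies, cannot.

The forecaster reasoned that the carbon-sulfur bond was the longer and weaker of the two breaking bonds. It reasoned that sulfur could carry partial positive character with help from the sulfinyl oxygen. The bromine on C3 was thought to help the cleavage at that end of the ring. So the carbon-sulfur bond should be stretched considerably further at the saddle point. The carbon-oxygen bond was thought to be the stronger one, and it should lengthen only moderately. On the height of the pass, the forecaster reasoned that a sultine should give up sulfur dioxide with less trouble than a sulfone, and it reasoned that a genuine hurdle would remain. The forecaster pictured the ring as partly opened at the saddle point. The forecaster concluded that the transition state would be central.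

Each of these claims needs a number of its own, and the lengths are the plainest place to begin. What does the bond to sulfur do between the reactant and the saddle point? The optimised structures have C7-S1 at 1.86 Å at the reactant end of the path and C7-S1 at 2.26 Å at the transition state. The forecast of 2.45 Å for C7-S1 is 0.19 Å longer than the calculated value. The same question goes to the bond to oxygen, where the structures have C2-O9 at 1.43 Å at the reactant end of the path and C2-O9 at 1.97 Å at the transition state. The forecast of 2.05 Å for C2-O9 is 0.08 Å longer than the calculated value and counts as a hit. The guess that the carbon-sulfur bond would be stretched considerably further does not hold, since the carbon-oxygen bond has lengthened more.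

Lengths of two different kinds of bond are hard to set side by side, and a sceptic wants a measure that both can share. Is there anything between the two ends of the path that would have to be looked for, such as a resting point? Along the path the bonds change in one stage. The saddle point is endo, and its reacting atoms form a ring of six. For a shared measure, by bond order is meant the Wiberg bond order in the IAO basis, by charge the IAO charge, at B3LYP-D3(BJ)/def2-SVP. The bond order of C7-S1 at the transition state, 0.41, and that of C2-O9, 0.40, are about the same. What of the bonds that are on their way to something else? The saddle point carries a bond order of 1.36 for C7-C3 at the transition state, a bond order of 1.42 for C5-C2 and a bond order of 1.42 for C3-C5. The link that joins the ring oxygen to sulfur has a bond order of 1.10 for O9-S1. On the ring oxygen itself the calculation has O9 with a charge of -0.56 e at the reactant end of the path and O9 with a charge of -0.69 e at the transition state.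

Where on the path does all this stand? That takes the share of each bond's whole change. C7-S1 has made 52% of its change in bond order, and C2-O9 has made 59% of its change in bond order. On average the two breaking bonds stand at 56% of their change in bond order. The blind forecast that the transition state would be central holds: this is a central transition state.

That leaves the energy, and for it the terms have to be fixed: what follows is electronic energy at ωB97M-V/def2-TZVP on geometries from B3LYP-D3(BJ)/def2-SVP in the gas phase wherever nothing else is named, with each barrier counted from the minimum at the reactant end of the path. What separates the two ends of the path? For the step as drawn the calculation gives a 7.0 kcal/mol reaction energy in electronic energy between the minima at the two ends of the path at ωB97M-V/def2-TZVP//B3LYP-D3(BJ)/def2-SVP in the gas phase. And how high is the pass between them? The path has to cross a barrier in electronic energy above the minimum at the reactant end of the path at ωB97M-V/def2-TZVP//B3LYP-D3(BJ)/def2-SVP in the gas phase that comes to 25.6 kcal/mol. The blind forecast of 28.0 kcal/mol for the barrier in electronic energy above the minimum at the reactant end of the path at ωB97M-V/def2-TZVP//B3LYP-D3(BJ)/def2-SVP in the gas phase lies 2.4 kcal/mol over the calculated value.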